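`N=[C:1]=[CH:4][N:6]=[CH2:2]`

The forecaster pictured a chain folding on itself, with the methylene end C2 expected to swing round toward the cumulene carbon C1. What do the drawings alone establish? The reactant `N=[C:1]=[CH:4][N:6]=[CH2:2]` is an open chain running from C1 through C4 and N6 to C2, and C1 also carries a terminal imine nitrogen. In the product `[H]/N=[C:1]1\[CH:4]=[N:6][CH2:2]1` these four labelled atoms make a four-membered ring, and the imine nitrogen stays outside it. C2-C1 forms. C4-C1 drops to a single bond, C4-N6 rises to a double bond, and C2-N6 drops to a single bond.

How high would the climb be? The forecaster reasoned that C1 could accept the new bond through an orbital lying at right angles to the conjugated chain. It reasoned that the cost of twisting would therefore be paid at the C2 end alone, which should keep the barrier below that of an ordinary diene closure. The forecaster thought that the small ring with its two double bonds would keep the barrier from being small. It also expected the polarity of the chain toward C1 to help somewhat. Where would the saddle point lie? The forecaster reasoned that giving up the cumulene should about pay for the ring, so it expected a step close to balance. It therefore expected a transition state midway along the path, with the new bond still long.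

What has to be known to test this? The geometry comes to hand at once. The calculation gives C2-C1 measuring 2.11 Å at the transition state, against C2-C1 measuring 1.54 Å at the product end of the path. How far has the bonding itself gone at that distance? A word on definitions is needed: the charges are IAO charges and the bond orders are of Wiberg's kind, in the IAO basis, at B3LYP-D3(BJ)/def2-SVP. The calculation gives a bond order of 0.48 for C2-C1 at the transition state, and C2-C1 has made 46% of its change in bond order. The other three ring bonds show a bond order of 1.29 for C4-C1, a bond order of 1.55 for C4-N6 and a bond order of 1.36 for C2-N6. As for the course of the changes, along the path the bonds change in one stage.

Which energy is meant, and counted from where? The convention is this: unless something else is named, an energy here is an electronic energy at ωB97M-V/def2-TZVP on geometries from B3LYP-D3(BJ)/def2-SVP in the gas phase, and a barrier is counted from the minimum at the reactant end of the path. The calculation gives a 33.5 kcal/mol barrier in electronic energy above the minimum at the reactant end of the path at ωB97M-V/def2-TZVP//B3LYP-D3(BJ)/def2-SVP in the gas phase. For the balance between the two ends it gives a reaction energy of -6.1 kcal/mol in electronic energy between the minima at the two ends of the path at ωB97M-V/def2-TZVP//B3LYP-D3(BJ)/def2-SVP in the gas phase. At this level, the step runs further downhill than the near balance that the forecaster expected.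

Now the guesses, one at a time. On the distance: the blind forecast of 2.15 Å for C2-C1 at the transition state came out 0.04 Å too long, which counts as a hit. On the place of the saddle point along the path: the blind forecast that the transition state would be central holds: the transition state is central. On the height of the climb: the blind forecast of 30.0 kcal/mol for the barrier in electronic energy above the minimum at the reactant end of the path at ωB97M-V/def2-TZVP//B3LYP-D3(BJ)/def2-SVP in the gas phase came out 3.5 kcal/mol too low.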